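Bonds to make and break, by atom label, in this step: `CCOC(=O)[C:3](/[CH:7]=[CH:8]\[CH:5]=[CH2:2])=[C:1]=O>>CCOC(=O)[C:3]1=[CH:7][CH:8]=[CH:5][CH2:2][C:1]1=O`. The step drawn here, read from left to right, is a six-electron ring closure of a dienylketene to a cyclohexa-2,4-dienone. C1-C2 is the new bond on the product side, and no pair of atoms bonded on the left comes apart on the right. C1-C3 drops to a single bond, C7-C8 drops to a single bond, and C5-C2 drops to a single bond. C3-C7 rises to a double bond, and C8-C5 rises to a double bond. The left side is an open chain. C1 is the ketene carbon, double-bonded to its oxygen and to C3. C3 carries the ethyl ester group and the chain that runs through C7, C8 and C5 to C2. As drawn, C3 and C5 stand cis across the C7-C8 double bond. C7, C8 and C5 each carry one hydrogen, and C2 is a terminal methylene end. The right side is a six-membered ring ketone. There, C1 is the carbonyl carbon, flanked by C3, which bears the ester group, and by C2, a ring methylene with two hydrogens. The energies are electronic, in the gas phase; the two levels differ in how the energy is computed, not in the structures: the geometries are those of B3LYP-D3(BJ)/def2-SVP; reaction energies are differences between the reactant and the product, each at its lowest located minimum. This step's reaction energy is -19.5 kcal/mol at M06-2X/def2-TZVP and -21.8 kcal/mol at ωB97M-V/def2-TZVP, a shift of -2.3 kcal/mol. For this class (127 counted steps), the median shift is -2.3 kcal/mol, with eight of ten between -3.1 kcal/mol and -1.8 kcal/mol; among those counted, this step lies inside that span. Given a further step of the class, the class's rule gives that step's reaction energy at ωB97M-V/def2-TZVP as the one at M06-2X/def2-TZVP less 2.3 kcal/mol, give or take 0.8 kcal/mol, as far as that span reaches from the median; the margin is on the shift between the two levels alone, not on how accurate either level is. Worked on this step, -19.5 kcal/mol less 2.3 kcal/mol makes -21.8 kcal/mol: the value at ωB97M-V/def2-TZVP, to the tenth.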